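Start with what the drawing holds: which groups sit on the reacting atoms of `COC[N:5]=[N+:7]=[N-:1].C[C:9]#[C:2]c1ncco1>>COC[n:5]1[n:7][n:1][c:2](-c2ncco2)[c:9]1C`? N5 carries the group that varies, N7 is the central nitrogen of the azide and N1 is its terminal nitrogen. On the alkyne `C[C:9]#[C:2]c1ncco1`, C9 bears a methyl group and C2 bears the oxazole ring. N5-C9 forms and N1-C2 forms, and the reacting atoms N5, N7, N1, C2 and C9 make up a ring of five atoms at the transition state.

Every member shares this alkyne and this pair of new bonds. What differs is the azide, drawn as `COC[N:5]=[N+:7]=[N-:1]`, `CC[N:5]=[N+:7]=[N-:1]`, `C=CC[N:5]=[N+:7]=[N-:1]` and `CC(C)[N:5]=[N+:7]=[N-:1]`: methoxymethyl, ethyl, allyl and isopropyl on N5. That group stands on an atom that takes up a new bond, and in each product it stands on the ring next to the methyl group on C9. Three members reach N5 through a carbon bearing two hydrogens, and that carbon carries a methoxy oxygen, a methyl group or a vinyl group. The isopropyl member branches, with two methyl groups on the carbon joined to N5.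

What should such a change do to the barrier? The forecaster reasoned that the ordering would rest entirely on the group on N5. The forecaster argued that a branched group would pay a clear penalty against the methyl group on C9. The isopropyl member was expected to have the highest barrier by a margin. The forecaster judged that the three unbranched groups would differ little in size. The forecaster reasoned that the azide would gain from being made a better acceptor. A methoxy oxygen should draw density out of the azide and should lower the barrier relative to a plain alkyl group. The vinyl group of allyl was expected to withdraw slightly more than ethyl, and that should place allyl between the two. The forecaster concluded that the barriers would rise from methoxymethyl through allyl and ethyl to isopropyl.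

How high are the barriers, then? To begin with the terms, barriers are counted from the complex of the two partners; unless something else is named they are given in electronic energy, in the gas phase, at ωB97M-V/def2-TZVP//B3LYP-D3(BJ)/def2-SVP. The blind forecast that the barriers would rise in the order the methoxymethyl member, the allyl member, the ethyl member and the isopropyl member stays open: the calculation does not settle it: in rising order of the barrier in electronic energy above the complex of the two partners at ωB97M-V/def2-TZVP//B3LYP-D3(BJ)/def2-SVP in the gas phase: the allyl member, 23.5 kcal/mol, and the isopropyl member, 24.1 kcal/mol, and the ethyl member, 24.2 kcal/mol, and the methoxymethyl member, 24.5 kcal/mol, about the same. The four barriers span a range of 1.0 kcal/mol between the lowest and the highest value of the barrier in electronic energy above the complex of the two partners at ωB97M-V/def2-TZVP//B3LYP-D3(BJ)/def2-SVP in the gas phase in the series. A sceptic asks next how wide the gap is with the other method in the calculation. It comes to a range of 1.4 kcal/mol between the lowest and the highest value of the barrier in electronic energy above the complex of the two partners at B3LYP-D3(BJ)/def2-SVP in the gas phase in the series.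

Which other quantity changes from one member to the next? The reaction energy is the plain candidate. In rising order of the reaction energy in electronic energy between the minima at the two ends of the path at ωB97M-V/def2-TZVP//B3LYP-D3(BJ)/def2-SVP in the gas phase: the allyl member, -74.1 kcal/mol, and the ethyl member, -73.7 kcal/mol, and the isopropyl member, -73.2 kcal/mol, about the same; the methoxymethyl member, -70.1 kcal/mol.

Then the transition state itself, and for that a measure is needed: by bond order is meant the Wiberg bond order in the IAO basis, at B3LYP-D3(BJ)/def2-SVP. How far have the new bonds come? Take the methoxymethyl member, where N5-C9 has covered 21% of the way to its product bond order at the transition state of the methoxymethyl member, and N1-C2 has covered 21% of the way to its product bond order. The branched group gives the next test: N5-C9 has covered 21% of the way to its product bond order at the transition state of the isopropyl member, and N1-C2 has covered 20% of the way to its product bond order. At the transition state of the isopropyl member, N5-C9 and N1-C2 are about equally far along. For the remaining two, at the transition state of the ethyl member, N5-C9 and N1-C2 are about equally far along, and at the transition state of the allyl member, N5-C9 and N1-C2 are about equally far along.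

How evenly do the bonds change? The calculation has a synchronicity of 0.99 at the transition state of the methoxymethyl member, beside a synchronicity of 0.98 at the transition state of the isopropyl member. And the distance at the terminal nitrogen? The optimised structures have N1-C2 measuring 2.23 Å at the transition state of the methoxymethyl member, beside N1-C2 measuring 2.24 Å at the transition state of the isopropyl member. One question remains, where on the path the saddle point stands: the transition state is early in all four members.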